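`C[Se@:4]([CH2:6][C:3](Br)=[CH2:1])=[O:8]`

Selenium is where I start. Se4 carries a methyl group, the oxygen O8 and the methylene carbon C6. Next to C6 stands C3, which bears the bromine and a double bond to the terminal methylene carbon C1. I write the step out: `C[Se@:4]([CH2:6][C:3](Br)=[CH2:1])=[O:8]>>C[Se:4][O:8][CH2:1][C:3](Br)=[CH2:6]`.

Now I read the changes off the two sides. O8 stays on selenium and gains a new partner at the far end of the chain, so C1-O8 forms. C6-Se4 breaks. C3-C6 rises to a double bond. C1-C3 drops to a single bond. Se4-O8 drops to a single bond. The methyl group stays on selenium, and the bromine stays on C3.

The step drawn here, read from left to right, is a [2,3]-sigmatropic rearrangement of an allylic sulfoxide or selenoxide (the Mislow-Evans type).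

Now the calculation. I take my structures from B3LYP-D3(BJ)/def2-SVP: the saddle point and the minima on both sides were optimised there. At the saddle point the reacting atoms form a ring of five atoms. The other two levels, M06-2X/6-31G(d) and M06-2X/def2-TZVP, are single points on those structures. That gives me three levels and one saddle point. What does each new level do to the barrier? How high is the barrier at each level?

The setting, unless another is named: electronic energy, B3LYP-D3(BJ)/def2-SVP, the gas phase, with a barrier measured from the reactant at its lowest located minimum.

I take the shifts one level at a time, in the order just named. From B3LYP-D3(BJ)/def2-SVP to M06-2X/6-31G(d)//B3LYP-D3(BJ)/def2-SVP the barrier, counted from the reactant at its lowest located minimum, rises by 4.7 kcal/mol; both barriers are in electronic energy in the gas phase. The third level shares its functional with the second and has another basis set. From B3LYP-D3(BJ)/def2-SVP to M06-2X/def2-TZVP//B3LYP-D3(BJ)/def2-SVP the barrier, counted from the reactant at its lowest located minimum, rises by 8.0 kcal/mol; both barriers are in electronic energy in the gas phase.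

With both shifts written down, I turn to the barriers themselves. Keeping the structures of the saddle point and of the minima on both sides as B3LYP-D3(BJ)/def2-SVP gave them, the barrier in electronic energy above the reactant at its lowest located minimum in the gas phase is 9.6 kcal/mol at B3LYP-D3(BJ)/def2-SVP, 14.3 kcal/mol at M06-2X/6-31G(d) and 17.6 kcal/mol at M06-2X/def2-TZVP.

That leaves the other end of the step. Where does `C=C(Br)CO[Se]C` stand against `C=C(Br)C[Se@@](C)=O` at each level? I begin with a reaction energy that comes to -18.1 kcal/mol between the reactant and the product, each at its lowest located minimum, in electronic energy at B3LYP-D3(BJ)/def2-SVP in the gas phase. Then comes a reaction energy that comes to -23.1 kcal/mol between the reactant and the product, each at its lowest located minimum, in electronic energy at M06-2X/6-31G(d)//B3LYP-D3(BJ)/def2-SVP in the gas phase. I close the list with a reaction energy that comes to -15.7 kcal/mol between the reactant and the product, each at its lowest located minimum, in electronic energy at M06-2X/def2-TZVP//B3LYP-D3(BJ)/def2-SVP in the gas phase.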